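`C[N:8](C)[CH2:9][N:7]=[C:6](N)N`

Two methyl groups sit on N8, two amino groups sit on C6, and the methylene C9 links N8 to N7 in `C[N:8](C)[CH2:9][N:7]=[C:6](N)N>>C[N:8](C)[C:6](N)(N)[N:7]=[CH2:9]`. The bonds that change in this step: a carbon-nitrogen bond forms, a carbon-nitrogen bond breaks, a carbon-nitrogen single bond becomes a double bond and a carbon-nitrogen double bond becomes a single bond; the members of its class, steps that start from one molecule, drawn from a public data set and recomputed here, share this pattern. The sorting looks at the changing bonds and at which of them share an atom, at nothing beyond in the molecule; the members hold up to 10 non-hydrogen atoms.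

Reading the reactant: it's a guanidine. C6 has three nitrogens around it, and the doubly bonded one, N7, holds the dimethylaminomethyl group. Each amino group on C6 is unsubstituted, with two hydrogens on its nitrogen. C9 carries two hydrogens and stands between two nitrogens, N7 and N8. Between N8 and C6 lie two atoms, C9 and N7. Neither drawn molecule holds a ring; both are open chains, neutral as drawn, and they are isomers of each other.

What happens: the dimethylamino nitrogen N8 moves from C9 to C6. The C9-N8 bond breaks and the N8-C6 bond forms. C6-N7 drops to a single bond, and C9-N7 rises to a double bond. At the saddle point the reacting atoms form a ring of four atoms. New in the product: an imine with a methylene end at C9, and a C6 that now bears four nitrogens.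

Electronic energies in the gas phase, barriers from the minimum at the reactant end of the path; both levels on geometries from B3LYP-D3(BJ)/def2-SVP. 72.0 kcal/mol at M06-2X/def2-TZVP, 70.3 kcal/mol at ωB97M-V/def2-TZVP: this step's barrier moves by -1.7 kcal/mol between the two. The class's own record, 116 steps computed alike: a median move of -1.6 kcal/mol, eight of ten from -2.4 kcal/mol to -0.6 kcal/mol: this step lies inside that span. For a next step computed alike expect the barrier at ωB97M-V/def2-TZVP within 1.0 kcal/mol of its barrier at M06-2X/def2-TZVP plus the class's median: in the class itself that held for eight of ten or more of the steps. If nothing is added, this step's barrier at M06-2X/def2-TZVP is 1.7 kcal/mol off the one at ωB97M-V/def2-TZVP; once the median is added the distance is 0.1 kcal/mol (the sum: 70.4 kcal/mol): within the allowance. This step is itself among the 116 steps counted.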